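`CO[C:6]1=[CH:1][C@@:11]2(C(F)(F)F)[C:4](=O)[O:3][C@@H:10]1[CH:5]=[CH:9]2>>O=[C:4]=[O:3].CO[c:6]1[cH:10][cH:5][cH:9][c:11](C(F)(F)F)[cH:1]1`

`CO[C:6]1=[CH:1][C@:11]2(C)[CH:9]=[CH:5][C@H:10]1[O:3][C:4]2=O>>CO[c:6]1[cH:10][cH:5][cH:9][c:11](C)[cH:1]1.O=[C:4]=[O:3]`

The two reactions shown share their class: either one, taken from left to right as drawn, is a retro-Diels-Alder loss of carbon dioxide from the bicyclic adduct of a 2-pyrone and an alkyne.

One group separates the two structures: the group on C11 is a trifluoromethyl group in the trifluoromethyl member and a methyl group in the methyl member. On the left-hand side of each reaction stands one bicyclic molecule. Its bridgeheads, C11 and C10, are linked by three bridges: the lactone bridge of C4 and O3, with a carbonyl oxygen on C4; the bridge of C9 and C5, joined by a double bond; and the bridge of C1 and C6, also joined by a double bond, with a methoxy group on C6. On the right-hand side of each reaction stand two molecules: carbon dioxide, which holds C4 and O3, and a benzene ring of C1, C6, C10, C5, C9 and C11, with the methoxy group on C6 and the varied group on C11. In both members, C11-C4 and C10-O3 break. The right-hand side has no bond between atoms that are unconnected on the left-hand side. O3-C4 rises to a double bond. C1-C6 and C9-C5, drawn double on the left-hand side, and C11-C9, C11-C1, C5-C10 and C10-C6, drawn single there, are bonds of the benzene ring on the right-hand side. The varied group sits directly on C11, one end of the breaking bond C11-C4. On the right-hand side, it sits on the ring carbon C11, between C1 and C9.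

What is compared throughout is the electronic reaction energy in the gas phase; for both members the reaction energy is taken between the separate, relaxed molecules of the two sides, right-hand side less left-hand side; structures are not part of the comparison: reactants and products are those optimised at B3LYP-D3(BJ)/def2-SVP for both levels; a difference of 1.0 kcal/mol or less is too close to call; above that, the lower reaction energy is the more negative or less positive one.

The trifluoromethyl member's reaction energy at B3LYP-D3(BJ)/def2-SVP amounts to -48.5 kcal/mol, the methyl member's to -46.2 kcal/mol; the difference comes to 2.3 kcal/mol, and the lower value belongs to the trifluoromethyl member.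

Taken at ωB97M-V/def2-TZVP, the reaction energy is -44.6 kcal/mol in the trifluoromethyl member's case and -41.9 kcal/mol in the methyl member's, so that the trifluoromethyl member lies 2.7 kcal/mol lower.

Subtracting the trifluoromethyl member's reaction energy from the methyl member's gives the energy of a formal exchange: the methyl member's reaction forwards, the trifluoromethyl member's backwards.

Between B3LYP-D3(BJ)/def2-SVP and ωB97M-V/def2-TZVP the shifts in reaction energy are +3.9 kcal/mol for the trifluoromethyl member, +4.3 kcal/mol for the methyl member; with its sign, the difference is +2.3 kcal/mol before and +2.7 kcal/mol after the change, 0.4 kcal/mol apart.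

The count for this class covers 326 pairs built from 245 reactions: the median shift of a reaction energy is 3.7 kcal/mol in size, the median change of a difference 0.3 kcal/mol; eight in ten differences change by 0.6 kcal/mol or less; ranking is possible at B3LYP-D3(BJ)/def2-SVP for 247 pairs: at ωB97M-V/def2-TZVP the ranking comes out the same in 227, opposite in none, too close to call in 20; this pair was itself counted.

Looking ahead to the next pair of this class, the difference at B3LYP-D3(BJ)/def2-SVP serves as the estimate at ωB97M-V/def2-TZVP, to within 0.6 kcal/mol eight times out of ten; the ranking is kept in 227 of 247 ranked pairs; for a single reaction energy the median shift is 3.7 kcal/mol, two times the difference's 0.3 kcal/mol or more; what is measured is the change of level, not the error of either level.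

Carried over unchanged, this pair's difference would be off by 0.4 kcal/mol, within the 0.6 kcal/mol allowed; and the trifluoromethyl member keeps the lower reaction energy from B3LYP-D3(BJ)/def2-SVP to ωB97M-V/def2-TZVP.

How often such an estimate holds was counted on some computed cases of the class; for further cases it may hold less often.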